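How high is the climb when this alcohol loses a molecule of hydrogen, and what do the bonds do along the way?

Let us start with the drawing, since everything can be reasoned forward from it. Here is the step: `CC(NN)[CH2:7][OH:4]>>CC(NN)[CH:7]=[O:4].[H][H]`. Read the left side of the arrow to begin with. C7 carries the hydroxyl oxygen O4 and two hydrogens, and one of these is the named H7. O4 carries H4. C7 and O4 are directly bonded, so the two named hydrogens start on neighbouring atoms. The carbon next to C7 bears a methyl group and a hydrazino group, and both groups stand unchanged on the right side of the arrow. Nothing on the drawing has a formal charge. On the right you find an aldehyde, with C7 doubly bonded to O4, and a hydrogen molecule made of H4 and H7.

Now compare the two sides. C7-H7 breaks, O4-H4 breaks, H4-H7 forms, and C7-O4 rises to a double bond. So one bond forms and two break. C7 keeps its second hydrogen and its bond to the neighbouring carbon. At the transition state the reacting atoms form a ring of four atoms: C7, H7, H4 and O4.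

What would one expect from these structures before any calculation? The forecaster reasoned that a four-centred loss of hydrogen from an alcohol would be costly. It reasoned that the hydrogen on carbon would have to leave with hydride character and the hydroxyl hydrogen with proton character. The forecaster expected the two to meet in a tight geometry with poor orbital overlap. The forecaster expected H4-H7 to change before O4-H4. The forecaster thought that the oxygen-hydrogen bond would be the stronger one and would give way last. It argued that this bond would also be tied to the oxygen that would have to build the carbonyl. The transition state should sit roughly midway along the path. The forecaster reasoned that all the motions would be coupled through one tight ring, so the path should run in one continuous stage.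

Now to the calculation, where two conventions come in. The level is B3LYP-D3(BJ)/def2-SVP in the gas phase and the energies are given in electronic energy, unless something else is named; a barrier is counted from the minimum at the reactant end of the path. Bond orders are Wiberg bond orders in the IAO basis and charges are IAO charges.

Follow the reaction from the reactant end, and keep your eye on three contacts: the gap between H4 and H7, the link from C7 to H7 and the link from O4 to H4. At each point, ask how long each one is and what its bond order is. On the climb, 20% into the stretch of the path in which the bonds change, the electronic energy at B3LYP-D3(BJ)/def2-SVP in the gas phase stands at 77.0 kcal/mol above the minimum at the reactant end of the path; H4-H7 is 1.26 Å long (bond order 0.06), C7-H7 is 1.38 Å long (0.72), O4-H4 is 1.15 Å long (0.55).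

Next comes the top of the climb. Where along the path does it stand? The transition state lies at 43% of the stretch of the path in which the bonds change. As for its place, the blind forecast that the transition state would be central holds: judged by how far the bond changes have come, the transition state is central. And what do the bonds look like up there? At the transition state, H4-H7 is less advanced than C7-H7, and at the transition state, H4-H7 is less advanced than O4-H4.

How high is that top? The calculation finds a 94.1 kcal/mol barrier in electronic energy above the minimum at the reactant end of the path at B3LYP-D3(BJ)/def2-SVP in the gas phase. Beside it stands a 96.0 kcal/mol barrier in electronic energy above the minimum at the reactant end of the path at ωB97M-V/def2-TZVP//B3LYP-D3(BJ)/def2-SVP in the gas phase. On the height, the blind forecast of 83.0 kcal/mol for the barrier in electronic energy above the minimum at the reactant end of the path at B3LYP-D3(BJ)/def2-SVP in the gas phase was 11.1 kcal/mol too low.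

What of the timing of the three bonds to hydrogen over the whole stretch? O4-H4 reaches half of its change at 29% of the stretch of the path in which the bonds change; C7-H7 reaches half of its change at 36% of that stretch; H4-H7 reaches half of its change at 58% of that stretch. For the sequence, the blind forecast that H4-H7 would change before O4-H4 along the path has the numbers leaning against it: they put O4-H4 ahead rather than last, though not by enough on every measure for a firm call. The forecast that the path would run in one stage holds: along the path the bonds change in one stage.

One more look, now on the other side of the top. Read the same three contacts again, with the energy beside them. 71% into the stretch of the path in which the bonds change, the electronic energy at B3LYP-D3(BJ)/def2-SVP in the gas phase stands at 76.1 kcal/mol above the minimum at the reactant end of the path; H4-H7 is 0.80 Å long (bond order 0.67), C7-H7 is 1.68 Å long (0.09), O4-H4 is 1.65 Å long (0.01).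

The point at 71% of that stretch is not the path's end: its energy stands 51.0 kcal/mol above the minimum at the product end of the path. The step carries a reaction energy of 25.1 kcal/mol in electronic energy between the minima at the two ends of the path at B3LYP-D3(BJ)/def2-SVP in the gas phase.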